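Take the step as drawn: `N#C[C:8]1=[C:2](F)[O:4][C:7](=[O:3])[C:9]1=[O:5]>>N#C[C:8]([C:2](F)=[O:4])=[C:9]=[O:5].[C-:7]#[O+:3]`. The forecaster thought at once of the link joining the carbonyl carbons C7 and C9, and expected that link to be weak.

What can be read from the drawing alone? The reactant is a five-membered ring. C2 carries the fluorine, C8 carries the cyano group, and the two are joined by a double bond. O4 bridges C2 and C7, while C7 and C9 carry the carbonyl oxygens O3 and O5. O4-C7 and C7-C9 break, so C7 leaves with O3 as carbon monoxide. O4-C2 rises to a double bond, C8-C2 drops to a single bond, C9-C8 rises to a double bond, and C7-O3 rises to a triple bond. As drawn, from left to right, this step is a loss of carbon monoxide from a furan-2,3-dione to an alpha-oxoketene.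

The forecaster judged that the cyano group and the fluorine would both favour the loss of carbon monoxide. It reasoned that they should bring the barrier below that of a plain cyclic dione. The forecaster argued that the cost of disrupting the ring would still keep a barrier in place, one that heating could cross. The forecaster expected C7-C9 to be the bond further along at the transition state. O4-C7 was expected to lag, stretched but still close to a normal ester-type bond. The forecaster concluded that one bond well broken and the other partly broken would put the transition state centrally on the path.

Each of these claims needs its own number, and a sceptic asks for them one at a time. Geometry comes first, being the plainest thing to read from an optimised structure. How long is O4-C7 at the saddle point? The calculation has O4-C7 at 1.43 Å at the reactant end of the path and O4-C7 at 2.21 Å at the transition state. The forecast of 1.75 Å for O4-C7 was 0.46 Å too short.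

And the bond between the carbonyl carbons, C7-C9? The same path has C7-C9 at 1.56 Å at the reactant end of the path and C7-C9 at 1.97 Å at the transition state. The forecast of 2.05 Å for C7-C9 was 0.08 Å too long, which counts as a hit.

Two lengths still leave a question open: how much bond remains at each site? A bond order is needed to answer that. The charges are IAO charges and the bond orders are of Wiberg's kind, in the IAO basis, at B3LYP-D3(BJ)/def2-SVP. The two breaking bonds stand with O4-C7 with a bond order of 0.16 at the transition state and C7-C9 with a bond order of 0.43. How much of the whole journey of each bond does that represent? O4-C7 has made 83% of its change in bond order, and C7-C9 has made 50% of its change in bond order. The forecast that C7-C9 would be further along than O4-C7 does not hold. On average the two breaking bonds stand at 67% of their change in bond order. Where, then, does the saddle point lie on the path? The blind forecast that the transition state would be central does not hold: the saddle point is late. And how is the path built? Along the path the bonds change in one stage, and along the path C7-C9 lags behind O4-C7.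

The bonds around this pair need checking as well, since the drawing asks most of them to change too. Around C2 stand O4-C2 with a bond order of 1.70 at the transition state and C8-C2 with a bond order of 1.11. Around C9 stand C9-C8 with a bond order of 1.34 and C9-O5 with a bond order of 1.97. The departing fragment has C7-O3 with a bond order of 2.46.

Has charge moved on the atoms of the breaking bonds? A charge at one point says little alone, so each atom needs both ends of the comparison. The ring oxygen has a charge of -0.30 e on O4 at the reactant end of the path and a charge of -0.39 e on O4 at the transition state. The carbon between the two breaking bonds has a charge of 0.47 e on C7 at the reactant end of the path and a charge of 0.33 e on C7 at the transition state. The third atom in question has a charge of 0.31 e on C9 at the reactant end of the path and a charge of 0.43 e on C9 at the transition state.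

Only now can energy be asked about, and any height needs a stated convention. Energies are given in electronic energy at ωB97M-V/def2-TZVP//B3LYP-D3(BJ)/def2-SVP in the gas phase and a barrier is counted from the reactant at its lowest located minimum, unless something else is named. How do the two sides of the step compare? Between them stands a 0.7 kcal/mol reaction energy in electronic energy between the separate, relaxed molecules of the two sides at ωB97M-V/def2-TZVP//B3LYP-D3(BJ)/def2-SVP in the gas phase.

Does a surrounding continuum shift the barrier? Three models answer, each taken on its own. Going from the gas phase to a conductor-like polarizable continuum model of toluene at B3LYP-D3(BJ)/def2-SVP, in electronic energy, moves the barrier, counted from the reactant at its lowest located minimum, by 0.6 kcal/mol: the two values count as about the same. Going from the gas phase to the SMD (solvation model based on density) continuum model of toluene at B3LYP-D3(BJ)/def2-SVP, in electronic energy, raises the barrier, counted from the reactant at its lowest located minimum, by 1.4 kcal/mol. Going from the gas phase to the SMD (solvation model based on density) continuum model of acetonitrile at B3LYP-D3(BJ)/def2-SVP, in electronic energy, raises the barrier, counted from the reactant at its lowest located minimum, by 2.1 kcal/mol.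

What remains is the height itself, and a sceptic will ask whether one method alone stands behind it. Level after level on the same structures (the saddle point and the minima on both sides, from B3LYP-D3(BJ)/def2-SVP), the barrier in electronic energy above the reactant at its lowest located minimum in the gas phase reads 14.8 kcal/mol at B3LYP-D3(BJ)/def2-SVP, 13.3 kcal/mol at B3LYP-D3(BJ)/6-31G(d), 12.8 kcal/mol at M06-2X/6-311+G(d,p), 14.1 kcal/mol at M06-2X/def2-TZVP and 13.4 kcal/mol at ωB97M-V/def2-TZVP. The blind forecast of 29.0 kcal/mol for the barrier in electronic energy above the reactant at its lowest located minimum at ωB97M-V/def2-TZVP//B3LYP-D3(BJ)/def2-SVP in the gas phase was 15.6 kcal/mol too high.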